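The path starts at its reactant end, where every bond still stands as drawn: `C[C:2](=[CH2:9])[CH-:5][N+:3]#[C:8]c1ccc(Br)cc1`. Its other end is `C[C:2]1=[CH:5][N:3]=[C:8](c2ccc(Br)cc2)[CH2:9]1`. As drawn, from left to right, this step is a 1,5-electrocyclisation of a C-vinyl nitrile ylide.

Reading along the chain of the reactant gives the sequence C9, C2, C5, N3, C8. C9 is a terminal methylene carbon, double-bonded to C2. C2 carries a methyl group and is joined by a single bond to C5. C5 bears one hydrogen and the formal negative charge. N3 bears the formal positive charge; it is joined to C5 by a single bond and to C8 by a triple bond. C8 carries the aryl group, a benzene ring with bromine para to the point of attachment. The two formal charges stand on neighbouring atoms, C5 and N3, and the molecule as a whole is neutral.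

The two ends of the sequence, C9 and C8, are unconnected in the reactant. The one bond that must form is C8-C9, which joins the methylene carbon to the carbon bearing the aryl group. The chain closes, and the product holds a five-membered ring of one nitrogen and four carbons. Each pair of atoms bonded in the reactant stays bonded in the product. C2-C9 drops to a single bond. C5-C2 rises to a double bond. C8-N3, drawn triple in the reactant, is drawn double in the product.

The product as drawn carries no formal charges. C9 is now a ring methylene carbon with two hydrogens, bonded to C2 and C8. C8 keeps the aryl group and is double-bonded to N3. C2 keeps the methyl group and is double-bonded to C5, which keeps its hydrogen. N3 bears no substituent and is bonded to C5 and C8 alone.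

The groups at the reacting atoms are therefore these: a methyl group on C2, which stands between C9 and C5, and the aryl group on C8, which stands next to N3. C5 and C9 carry hydrogens alone.

How far a bond has come means the share that it has made of its change in Wiberg bond order between the path's two ends; energies are electronic, at B3LYP-D3(BJ)/def2-SVP, in the gas phase, counted from the minimum at the reactant end of the path. This step's barrier is 11.2 kcal/mol and its reaction energy -44.3 kcal/mol. The saddle point has C8-C9 at 2.45 Å (bond order 0.31). The 73 steps of its class, computed alike, have a median of 25% for how far the forming bond has come at the saddle point, and eight of ten lie between 24% and 25%; here it is 25%: this step lies at the upper edge of that span, within a point of its end. Of these steps the half with a reaction energy of -42.9 kcal/mol or under has its saddle points at a median of 24%, the other half at 25%: within a point of each other: in this class the two halves do not part; this step is of the more downhill half. From class to class: of the 167 classes computed alike, the third whose median reaction energies are the most downhill (-107.9 kcal/mol to -35.0 kcal/mol) has its classes' saddle points at a median of 26%, the middle third 39%, the third at the uphill end (-7.8 kcal/mol to +38.4 kcal/mol) 51%; this step's class, at -42.9 kcal/mol, is of the first third; for related steps textbooks know this direction, the more downhill the earlier the saddle point, as the Hammond postulate. On a next step of this step's class allow for one point to either side of the class's median: eight of ten or more of its steps lie within that. With the geometries unchanged, a better level, ωB97M-V/def2-TZVP, gives this step a reaction energy of -51.5 kcal/mol. At ωB97M-V/def2-TZVP the median reaction energy for this step's class would be about -51 kcal/mol in place of -42.9 kcal/mol.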